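Student: How high is the barrier when `[H]/[N:8]=[CH:5]/C` and `C[C:4](C)=[C:7](C)C` close to the four-membered ring `C[C@H]1NC(C)(C)C1(C)C`, and what does the transition state look like?

Tutor: Let us begin where a forecaster who saw only the structures began. The forecaster thought at once of a thermal ring closure between four centres without good orbital overlap, and it reasoned that the barrier should be very high. The forecaster judged that neither partner carries a strong acceptor or a charged group. Polar help was therefore expected to be small. The forecaster argued that some charge separation could bring the barrier down, with a cation-like centre at C4 and negative charge on N8. It thought that the methyl groups would push the barrier back up. From these opposing effects the forecaster reasoned toward a value at the bottom of the range that it assumed for simple partners of this kind.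

On the bonds, the forecaster reasoned that the alkene carbon C7 would attack the imine carbon C5. The forecaster therefore pictured C7-C5 as close to its final length at the saddle point. It expected C4-N8 to be long there. Weighing one short bond against one long bond, the forecaster concluded that the transition state would be central.

Before the numbers, read the drawing yourself. The labelled reaction is `[H]/[N:8]=[CH:5]/C.C[C:4](C)=[C:7](C)C>>C[C:4]1(C)[NH:8][C@H:5](C)[C:7]1(C)C`. C7-C5 forms and C4-N8 forms. C4-C7 drops to a single bond, and C5-N8 drops to a single bond. The product is one molecule with a ring of four atoms, namely C4, N8, C5 and C7.

The saddle point and the energies are the RGD1 data set's: electronic energies at B3LYP-D3/TZVP in the gas phase, each side as the set optimised it, each molecule on its own. The set assigned the saddle point to this reaction with a trained classifier and reports no path followed from it at a DFT level. Bond orders (Wiberg, IAO basis) and IAO charges are ours, at B3LYP-D3(BJ)/def2-SVP on the set's geometries.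

Now to the geometry of the saddle point, where the reacting atoms form a ring of four atoms. For the carbon-carbon contact the optimised structure has C7-C5 measuring 2.02 Å at the transition state; the forecast of 1.65 Å for C7-C5 came out 0.37 Å too short. The carbon-nitrogen contact comes next, with C4-N8 measuring 2.17 Å. The forecast of 2.45 Å for C4-N8 came out 0.28 Å too long.

Lengths are one view of the two new bonds, and bond orders are another. Here the bond order of C7-C5 at the transition state, 0.42, is larger than that of C4-N8, 0.25. The two former double bonds show a bond order of 1.14 for C4-C7 at the transition state and a bond order of 1.19 for C5-N8. Set against the full change between reactants and product, C7-C5 stands at 44% of its change in bond order, and C4-N8 stands at 25% of its change in bond order. Over both, on average the two forming bonds stand at 35% of their change in bond order. As a measure of how evenly the four bonds change, the calculation gives a synchronicity of 0.73 at the transition state. On the position of the saddle point between the two sides: the blind forecast that the transition state would be central does not hold: the transition state is early.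

That leaves your question about the energies. Between reactants and product the computed difference is a -9.5 kcal/mol reaction energy. For the back reaction, the opening of the ring, there is a reverse barrier above the product that comes to 75.2 kcal/mol. In the forward direction the saddle point stands at a barrier of 65.6 kcal/mol above the separate reactants, and the blind forecast of 60.0 kcal/mol for the barrier came out 5.6 kcal/mol too low.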